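`O=[S@:3](c1cccnc1)[O:4][CH2:5][C:9](Cl)=[CH2:6]`

Start with the ring, class: at the transition state the reacting atoms S3, O4, C5, C9 and C6 form a ring of five atoms. Here is the step as drawn: `O=[S@:3](c1cccnc1)[O:4][CH2:5][C:9](Cl)=[CH2:6]>>O=[S:3](c1cccnc1)([CH2:6][C:9](Cl)=[CH2:5])=[O:4]`. As drawn, from left to right, this step is a [2,3] rearrangement of an allyl sulfinate to an allyl sulfone.

What do the labels tell you? C6-S3 forms and C5-O4 breaks. C9-C5 rises to a double bond, C6-C9 drops to a single bond, and O4-S3 gains double-bond character. The chlorine stays on C9, and the nitrogen-containing ring stays on S3. So the allyl chain has swapped its attachment: it was held through oxygen at C5, and it ends up held through sulfur at C6.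

How high is the saddle point on the way there? And what number do you get when you change the kind of energy or the zero?

The setting, unless another is named: electronic energy, ωB97M-V/def2-TZVP//B3LYP-D3(BJ)/def2-SVP, the gas phase, with a barrier measured from the reactant at its lowest located minimum. The calculation gives a barrier that comes to 37.8 kcal/mol above the reactant at its lowest located minimum, in electronic energy at ωB97M-V/def2-TZVP//B3LYP-D3(BJ)/def2-SVP in the gas phase.

Now go through the kinds of energy one at a time. With zero-point energy included, the step has a barrier that comes to 36.6 kcal/mol above the reactant at its lowest located minimum, in electronic energy with zero-point energy at ωB97M-V/def2-TZVP//B3LYP-D3(BJ)/def2-SVP in the gas phase. Next comes enthalpy, with a barrier that comes to 36.3 kcal/mol above the reactant at its lowest located minimum, in enthalpy at ωB97M-V/def2-TZVP//B3LYP-D3(BJ)/def2-SVP in the gas phase. What about free energy? Here you find a barrier that comes to 37.4 kcal/mol above the reactant at its lowest located minimum, in free energy (harmonic, 1 atm) at ωB97M-V/def2-TZVP//B3LYP-D3(BJ)/def2-SVP in the gas phase.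

The treatment of low modes after Grimme gives each vibration an entropy between that of a harmonic oscillator and that of a free rotor, closer to the rotor the softer the vibration, while zero-point energy and enthalpy stay harmonic. That treatment brings a barrier that comes to 36.9 kcal/mol above the reactant at its lowest located minimum, in free energy (low modes after Grimme, 1 atm) at ωB97M-V/def2-TZVP//B3LYP-D3(BJ)/def2-SVP in the gas phase.

And the standard state? The harmonic route then shows a barrier that comes to 37.4 kcal/mol above the reactant at its lowest located minimum, in free energy (harmonic, 1 M) at ωB97M-V/def2-TZVP//B3LYP-D3(BJ)/def2-SVP in the gas phase. The route after Grimme shows a barrier that comes to 36.9 kcal/mol above the reactant at its lowest located minimum, in free energy (low modes after Grimme, 1 M) at ωB97M-V/def2-TZVP//B3LYP-D3(BJ)/def2-SVP in the gas phase.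

From where is all this counted? This step has one molecule on the left, so there are no partners to separate. The minimum at the reactant end of the path is a starting point of its own, and from there the saddle point has a barrier that comes to 36.4 kcal/mol above the minimum at the reactant end of the path, in electronic energy at ωB97M-V/def2-TZVP//B3LYP-D3(BJ)/def2-SVP in the gas phase.

Where does the step lead? The step has a reaction energy of -11.3 kcal/mol between the minima at the two ends of the path, in electronic energy at ωB97M-V/def2-TZVP//B3LYP-D3(BJ)/def2-SVP in the gas phase. It also has a reaction energy of 2.7 kcal/mol between the minima at the two ends of the path, in electronic energy at B3LYP-D3(BJ)/def2-SVP in the gas phase.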